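`COc1ccc([NH2+:1][BH3-:3])cc1.C[N:5]=[CH2:4]>>COc1ccc([NH:1][BH2:3])cc1.C[NH:5][CH3:4]`

`Fc1ccc([NH2+:1][BH3-:3])cc1.C[N:5]=[CH2:4]>>Fc1ccc([NH:1][BH2:3])cc1.C[NH:5][CH3:4]`

Each of the two reactions drawn here, read from left to right, is a transfer of two hydrogens from an amine borane to an imine.

Same in the 4-methoxyphenyl member and the 4-fluorophenyl member: the imine, with a methyl group on N5 and a methylene carbon, C4, double-bonded to N5. Same too is the reacting core of the amine borane. N1 carries H1, one other hydrogen and an aryl group; B3 carries H3 and two other hydrogens. N1 and B3 are bonded to each other, with a formal plus charge on N1 and a formal minus charge on B3. Two bonds break and two form, alike in both members: H1-N1 breaks and H1-N5 forms; B3-H3 breaks and H3-C4 forms. C4-N5 drops to a single bond. Products: dimethylamine, where N5 now holds the former H1 and C4 has become a methyl group holding the former H3, and an aminoborane with N1 and B3 still bonded, one hydrogen on N1, two on B3, no formal charges. The one group that differs is the aryl group on N1, an atom that loses a bond: 4-methoxyphenyl in one member, 4-fluorophenyl in the other. So the group sits directly on a reacting atom. The methoxy group or the fluorine that tells the two rings apart stands further off, on the ring carbon opposite the one bonded to N1.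

Gaps of 1.0 kcal/mol or less are left uncalled; no structure is optimised anew for either level: the geometries are those of B3LYP-D3(BJ)/def2-SVP; a barrier means, for both members, the height above the separated molecules; the numbers compared are electronic energies in the gas phase.

At M06-2X/def2-TZVP one finds a barrier of 10.1 kcal/mol for the 4-methoxyphenyl member and of 9.0 kcal/mol for the 4-fluorophenyl member: the 4-fluorophenyl member has the lower barrier, by 1.1 kcal/mol.

At ωB97M-V/def2-TZVP the barrier is 10.9 kcal/mol for the 4-methoxyphenyl member and 9.5 kcal/mol for the 4-fluorophenyl member, a gap of 1.4 kcal/mol with the 4-fluorophenyl member as the lower.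

The change from M06-2X/def2-TZVP to ωB97M-V/def2-TZVP moves the 4-methoxyphenyl member's barrier by +0.8 kcal/mol and the 4-fluorophenyl member's by +0.5 kcal/mol; taken as the 4-fluorophenyl member's barrier less the 4-methoxyphenyl member's, the gap is -1.1 kcal/mol at M06-2X/def2-TZVP and -1.4 kcal/mol at ωB97M-V/def2-TZVP, a move of 0.3 kcal/mol.

With 149 pairs of 124 reactions of this class counted, the same change of level moves a barrier by 1.8 kcal/mol in the median and a pair's gap by 0.2 kcal/mol, sizes without sign; eight of ten gaps move by 0.5 kcal/mol or less; 92 of the pairs have a gap that is called at M06-2X/def2-TZVP: at ωB97M-V/def2-TZVP the order is kept in 84 of these, turned round in none and too close to call in 8; this pair is among those counted.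

As for a further pair of this class, the estimate of the gap at ωB97M-V/def2-TZVP is the gap at M06-2X/def2-TZVP, to within 0.5 kcal/mol in eight cases of ten; a single barrier is another matter: its median move, 1.8 kcal/mol, is at least twice the gap's, 0.2 kcal/mol; these numbers are on the change of level alone, not on how true either level is.

With 0.3 kcal/mol, the move of this pair's gap lies within the allowance of 0.5 kcal/mol; and the order stands: the lower barrier is the 4-fluorophenyl member's at M06-2X/def2-TZVP and at ωB97M-V/def2-TZVP.

How often such an estimate holds was counted on some computed cases of the class; for further cases it may hold less often.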